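`C[N-:8][N+:2]#[C:3]C(F)(F)F.CC(=O)N[CH:9]=[CH2:7]`

Let us write the bonds on the board before anything else. C3-C9 forms and N8-C7 forms; those are the two new bonds of this step. The partners are `C[N-:8][N+:2]#[C:3]C(F)(F)F` and `CC(=O)N[CH:9]=[CH2:7]`, and what comes out is `CC(=O)N[C@@H:9]1[C:3](C(F)(F)F)=[N:2][N:8](C)[CH2:7]1`.

We read the first partner as drawn. N8 carries a methyl group and a formal negative charge, N2 sits in the middle with a formal positive charge, and C3 carries the trifluoromethyl group. In the second partner, C9 bears the nitrogen of the acetamide group and C7 is the methylene end of the double bond. C3 goes to the substituted carbon, N8 goes to the methylene end. With the three atoms of one partner and the two of the other, the reacting atoms form a ring of five atoms at the transition state.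

The drawn structures tell us what else has to give. C3-N2 drops to a double bond, and C9-C7 drops to a single bond. In the product, C9 has become a stereocentre, flanked by C3 and C7.

Now the questions we cannot settle from the drawing. Do the two new bonds change together, or one after the other? Where on the path does the transition state lie? How high is the climb?

We need two conventions on the board. On the counting of bonds, bond orders are Wiberg bond orders in the IAO basis. On the energies, barriers are counted from the complex of the two partners; unless something else is named they are given in electronic energy, in the gas phase, at B3LYP-D3(BJ)/def2-SVP.

We start with the sequence of the two new bonds, and the calculation finds that along the path N8-C7 and C3-C9 change together.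

Then the position of the saddle point: the transition state lies at 36% of the stretch of the path in which the bonds change.

For the height of the climb the path itself has a 12.3 kcal/mol barrier in electronic energy above the complex of the two partners at B3LYP-D3(BJ)/def2-SVP in the gas phase. Recomputing the energy on the same geometries yields a 14.4 kcal/mol barrier in electronic energy above the complex of the two partners at ωB97M-V/def2-TZVP//B3LYP-D3(BJ)/def2-SVP in the gas phase.

Now we walk along the path and watch the two gaps that close the ring, carbon to carbon on one side, nitrogen to carbon on the other. We stop at a point beyond the saddle point and look at both contacts side by side: 50% into the stretch of the path in which the bonds change, the electronic energy at B3LYP-D3(BJ)/def2-SVP in the gas phase stands at 9.9 kcal/mol above the complex of the two partners; C3-C9 is 2.21 Å long (bond order 0.42), N8-C7 is 2.16 Å long (0.43).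

What do we look at next? The same two distances and their bond orders, and the energy that goes with them, at the product end of the stretch, where the ring of `CC(=O)N[C@H:9]1[CH2:7][N:8](C)[N:2]=[C:3]1C(F)(F)F` is drawn closed. There, 100% into that stretch the energy stands at -40.3 kcal/mol; C3-C9 is 1.67 Å long (bond order 0.91), N8-C7 is 1.57 Å long (0.94).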